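Start with what sits on the reacting atoms. The azide `C=CC[N:6]=[N+:5]=[N-:1]` carries an allyl group on N6, while N1 is the free terminal nitrogen and N5 lies between them. The partner `C[C:4]1=[CH:9]C1` is a three-membered ring with a double bond C4-C9; C4 bears a methyl group and C9 bears a hydrogen. To reach `C=CC[N:6]1[N:5]=[N:1][C@H:9]2C[C@:4]21C`, N6-C4 forms and N1-C9 forms, and C4-C9 and N5-N6 each drop to a single bond. The product has a five-membered ring fused to the three-membered one, with the methyl group on a ring-fusion carbon.

The forecaster reasoned that the ring double bond is high in energy and should react more readily than that of an ordinary alkene. It reasoned that saturating the two ring carbons would release part of that energy, so the barrier was expected to sit below that of a plain alkene. The forecaster thought the allyl group a spectator, so that the azide would behave like a simple alkyl azide. The reaction energy was expected to be strongly negative, since the forecaster thought that the gain from two new single bonds would be joined by the release from the small ring.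

Before any number, the convention: energies are given in electronic energy at ωB97M-V/def2-TZVP//B3LYP-D3(BJ)/def2-SVP in the gas phase, unless something else is named, and a barrier is counted from the separated molecules. For the saddle point, where the reacting atoms form a ring of five, the calculation finds a barrier of 15.7 kcal/mol in electronic energy above the separated molecules at ωB97M-V/def2-TZVP//B3LYP-D3(BJ)/def2-SVP in the gas phase. The blind forecast of 14.0 kcal/mol for the barrier in electronic energy above the separated molecules at ωB97M-V/def2-TZVP//B3LYP-D3(BJ)/def2-SVP in the gas phase lies 1.7 kcal/mol under the calculated value and counts as a hit. For the whole step the computed result is a -55.2 kcal/mol reaction energy in electronic energy between the separate, relaxed molecules of the two sides at ωB97M-V/def2-TZVP//B3LYP-D3(BJ)/def2-SVP in the gas phase. On that side of the ledger, the blind forecast of -47.0 kcal/mol for the reaction energy in electronic energy between the separate, relaxed molecules of the two sides at ωB97M-V/def2-TZVP//B3LYP-D3(BJ)/def2-SVP in the gas phase lies 8.2 kcal/mol over the calculated value.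

The same saddle point can be quoted in other kinds of energy. With the vibrations at rest included, going from electronic energy to electronic energy with zero-point energy at B3LYP-D3(BJ)/def2-SVP in the gas phase moves the barrier, counted from the separated molecules, by 0.8 kcal/mol, which counts as about the same. As for the enthalpy, going from electronic energy to enthalpy at B3LYP-D3(BJ)/def2-SVP in the gas phase moves the barrier, counted from the separated molecules, by 0.3 kcal/mol, which counts as about the same. The free energy is another matter: going from electronic energy to free energy (harmonic, 1 atm) at B3LYP-D3(BJ)/def2-SVP in the gas phase raises the barrier, counted from the separated molecules, by 13.2 kcal/mol. With the soft vibrations handled differently, going from electronic energy to free energy (low modes after Grimme, 1 atm) at B3LYP-D3(BJ)/def2-SVP in the gas phase raises the barrier, counted from the separated molecules, by 13.7 kcal/mol. The standard state of a free energy for dissolved species is the agreed reference concentration of one mole per litre for every species, in place of the reference pressure used for gases. In that last convention the calculation arrives at a barrier of 27.5 kcal/mol in free energy (low modes after Grimme, 1 M) above the separated molecules at ωB97M-V/def2-TZVP//B3LYP-D3(BJ)/def2-SVP in the gas phase.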